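In `CO[C:7](=[CH2:9])[O:3][CH2:6][C:5](C(C)(C)C)=[CH2:2]>>CO[C:7]([CH2:9][CH2:2][C:5](C(C)(C)C)=[CH2:6])=[O:3]`, the bond to be made is C9-C2 and the bond to be broken is O3-C6. As drawn, from left to right, this step is a Claisen-type [3,3]-sigmatropic rearrangement of an allyl vinyl or allyl aryl ether, sulfide or amine. The reactant `[CH2:9]=[C:7](OC)[O:3][CH2:6][C:5](=[CH2:2])C(C)(C)C` is an open-chain ether in which O3 links C7 and C6. C7 carries a methoxy group and is double-bonded to the methylene end C9. C6 is a methylene carbon attached to C5, and C5 carries a tert-butyl group and is double-bonded to the methylene end C2. The product `[CH2:6]=[C:5]([CH2:2][CH2:9][C:7](=[O:3])OC)C(C)(C)C` is an open-chain methyl ester that also holds a terminal carbon-carbon double bond. With O3-C6 gone, O3 is bonded to C7 alone, and C7-O3 rises to a double bond, the carbonyl of the ester group. C9-C7 drops to a single bond, and C9 is now a methylene carbon between C7 and C2. C5-C2 drops to a single bond, and C2 is a methylene carbon between C9 and C5. C6-C5 rises to a double bond, with C6 as the new methylene end. Only the level of the energy changes: the geometries are those of B3LYP-D3(BJ)/def2-SVP; a reaction energy is the difference between the reactant and the product, each at its lowest located minimum; all energies are electronic energies in the gas phase. For this step the calculation gives a reaction energy of -32.4 kcal/mol at M06-2X/def2-TZVP and of -35.2 kcal/mol at ωB97M-V/def2-TZVP: the reaction energy shifts by -2.8 kcal/mol. For this class (2,197 counted steps), the shift has its median at -2.6 kcal/mol; -3.4 kcal/mol to -1.4 kcal/mol holds eight of ten; among those counted, this step lies inside that span. For a further step in this class, the class's rule gives its reaction energy at ωB97M-V/def2-TZVP as the one at M06-2X/def2-TZVP less 2.6 kcal/mol, usually to within 1.2 kcal/mol, that span's farthest reach from its median; the margin tells how well the one level can stand in for the other in this class, not how accurate either is. Worked on this step, -32.4 kcal/mol less 2.6 kcal/mol makes -35.0 kcal/mol; the calculation at ωB97M-V/def2-TZVP has -35.2 kcal/mol, a gap of 0.2 kcal/mol, inside the margin.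

How often such an estimate holds was counted on some computed cases of the class; for further cases it may hold less often.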